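Start with the groups on the reacting atoms, as drawn in `C[C:7](=O)[N:4](C)/[CH:5]=[N:2]/C(F)(F)F>>C[C:7](=O)[N:2](C(F)(F)F)/[CH:5]=[N:4]/C`. The acetyl carbon C7 sits on N4, and N4 also carries a methyl group. N4 is joined to C5, a carbon bearing one hydrogen, and C5 is double-bonded to N2. N2 carries the trifluoromethyl group and has no acyl group on it. As drawn, from left to right, this step is a 1,3-shift of an acyl group between the two nitrogens of an amidine. Reading the drawing forward, C7-N2 forms and C7-N4 breaks, while N4-C5 gains double-bond character and C5-N2 drops to a single bond. The acetyl group thus ends up on the nitrogen with the trifluoromethyl group, and the methyl-bearing nitrogen becomes the imine nitrogen.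

The forecaster reasoned that the trifluoromethyl group would drain N2 of electron density. It thought N2 would then be a poor attacker at C7, and it thought this would raise the barrier. The forecaster judged that the cyclic crossing of C7 between the two nitrogens would also cost energy. The acetyl carbonyl was thought to offer a low-lying acceptor orbital that would ease the transfer. The forecaster reasoned that the product amide should be the weaker one because a nitrogen with a strongly withdrawing group would donate its lone pair poorly. It also thought the electron-poor nitrogen would be better placed as the imine nitrogen of the reactant. The product should then lie above the reactant.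

What follows is electronic energy at ωB97M-V/def2-TZVP on geometries from B3LYP-D3(BJ)/def2-SVP in the gas phase wherever nothing else is named, with each barrier counted from the reactant at its lowest located minimum. The climb over the saddle point comes out as a 43.7 kcal/mol barrier in electronic energy above the reactant at its lowest located minimum at ωB97M-V/def2-TZVP//B3LYP-D3(BJ)/def2-SVP in the gas phase. On the height of that climb, the blind forecast of 31.0 kcal/mol for the barrier in electronic energy above the reactant at its lowest located minimum at ωB97M-V/def2-TZVP//B3LYP-D3(BJ)/def2-SVP in the gas phase lies 12.7 kcal/mol under the calculated value.

Zero-point energy is the first correction, and it gives a 41.5 kcal/mol barrier in electronic energy with zero-point energy above the reactant at its lowest located minimum at ωB97M-V/def2-TZVP//B3LYP-D3(BJ)/def2-SVP in the gas phase. Enthalpy comes next, at a 41.5 kcal/mol barrier in enthalpy above the reactant at its lowest located minimum at ωB97M-V/def2-TZVP//B3LYP-D3(BJ)/def2-SVP in the gas phase. Free energy then enters with a 41.7 kcal/mol barrier in free energy (harmonic, 1 atm) above the reactant at its lowest located minimum at ωB97M-V/def2-TZVP//B3LYP-D3(BJ)/def2-SVP in the gas phase. Going from electronic energy to free energy (harmonic, 1 atm) at B3LYP-D3(BJ)/def2-SVP in the gas phase lowers the barrier, counted from the reactant at its lowest located minimum, by 2.0 kcal/mol. The next refinement gives a 41.7 kcal/mol barrier in free energy (low modes after Grimme, 1 atm) above the reactant at its lowest located minimum at ωB97M-V/def2-TZVP//B3LYP-D3(BJ)/def2-SVP in the gas phase. The standard state is the reference concentration of a dissolved species, the one at which its free energy is quoted. Switching that reference gives a 41.7 kcal/mol barrier in free energy (harmonic, 1 M) above the reactant at its lowest located minimum at ωB97M-V/def2-TZVP//B3LYP-D3(BJ)/def2-SVP in the gas phase and a 41.7 kcal/mol barrier in free energy (low modes after Grimme, 1 M) above the reactant at its lowest located minimum at ωB97M-V/def2-TZVP//B3LYP-D3(BJ)/def2-SVP in the gas phase.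

The count can also start from a different place, the structure at which the path itself begins. That start gives a 40.6 kcal/mol barrier in electronic energy above the minimum at the reactant end of the path at ωB97M-V/def2-TZVP//B3LYP-D3(BJ)/def2-SVP in the gas phase.

Now to where the step leads. The path ends with a reaction energy of 15.4 kcal/mol in electronic energy between the minima at the two ends of the path at ωB97M-V/def2-TZVP//B3LYP-D3(BJ)/def2-SVP in the gas phase. The geometry method gives a reaction energy of 16.0 kcal/mol in electronic energy between the minima at the two ends of the path at B3LYP-D3(BJ)/def2-SVP in the gas phase. The two sides give a reaction energy of 17.9 kcal/mol in electronic energy between the separate, relaxed molecules of the two sides at ωB97M-V/def2-TZVP//B3LYP-D3(BJ)/def2-SVP in the gas phase. The blind forecast of 6.0 kcal/mol for the reaction energy in electronic energy between the separate, relaxed molecules of the two sides at ωB97M-V/def2-TZVP//B3LYP-D3(BJ)/def2-SVP in the gas phase lies 11.9 kcal/mol under the calculated value.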